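How high is the barrier to turning this amide about its carbon-nitrogen link? We put the drawing on the board. `[O:4]=[C:1]([NH:8][c:5]1cccc2cc[nH:2]c12)[CH2:7]n1ccc([n:3]1)-c1ccc(C(=O)NO)s1` The carbonyl carbon C1 holds O4, the methylene carbon C7 and N8; N8 holds H8 and C5, a benzene-ring carbon of an indole whose ring nitrogen carries H2. C7 runs on to a pyrazole, where N3 sits next to the ring nitrogen bearing C7, and a thiophene with a hydroxamic acid finishes the chain. The moving part is C1-N8. The step is a rotation about the bond from carbon to nitrogen of an N-aryl amide. We track that turn from one minimum through a saddle point to the other. Structures and energies stem from a neural network potential, OrbMol v2.

The forecaster read the start as the ordinary anilide arrangement, with C5 on the oxygen side and H8 on the methylene side, and took it to be especially well stabilized. H2 could reach back to O4, H8 could point at N3 through the methylene group, and in the gas phase nothing screened either attraction. In the end form both contacts were lost, with only a looser fold of H2 toward N3 as compensation, and so the forecaster enlarged the ordinary penalty for this geometry. For the barrier, the forecaster reasoned that rotation broke the donation from N8 into the carbonyl, that the aryl group already competed for that electron pair and cheapened the cost, and that losing the contacts added cost back, with partial contacts perhaps surviving at the saddle. There, C1-N8 was expected to lose its double-bond character and stretch to almost a single bond.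

Energies are gas-phase electronic energy, measured from the starting minimum, where nothing else is named. We find a saddle point 17.8 kcal/mol above the start in electronic energy. The path was traced from a single starting conformer. We also read a return barrier of 19.1 kcal/mol in electronic energy and 17.5 kcal/mol as the free energy of activation at 298 K (Grimme's treatment of low modes). Counted from the start, the final form is 1.3 kcal/mol lower in electronic energy. In free energy at 298 K, end minus start is -0.2 kcal/mol.

We walk the geometry along the path. C5 and H8 trade places: C5 is on the side of O4 at the outset, H8 at the finish. The torsion angle O4-C1-N8-C5 is about 5° at the outset, -56° at the top and about 175° at the finish. The torsion O4-C1-N8-H8 runs from about 180° at the outset to 71° at the top and to about 5° at the finish. At the top C5 and H8 straddle the carbonyl plane and lean toward O4. C1-N8 goes from 1.35 Å at the outset to 1.43 Å at the top and to 1.36 Å at the finish. The total of the bond angles around N8 is 360° at the outset, about 335° at the top and 359° at the finish. At the top C1-O4 is 1.20 Å; it is 1.22 Å at the outset and 1.21 Å at the finish. C1-C7 is 1.53 Å at the outset, 1.51 Å at the top and 1.53 Å at the finish. We turn to the indole hydrogen. At the outset the contact H2···O4 is 2.0 Å, at the top 2.1 Å, at the finish 3.9 Å. The contact H2···N3 passes from 4.7 Å at the outset to 5.4 Å at the top and to 2.0 Å at the finish. The potential was built to copy ωB97M-V/def2-TZVPD. The turn involves neighbours on both sides of the axis. C1-C7 turns as well on the way. The group joined through N8-C5 turns as well. Only one of the two paths over the top was followed.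

Now we set the forecast beside these numbers. For the barrier in electronic energy the forecast was 20.0 kcal/mol, 2.2 kcal/mol too high. On end minus start in electronic energy the forecaster said 6.0 kcal/mol, which is 7.3 kcal/mol too high. The guess for the axis at the transition state, 1.44 Å, lay 0.01 Å too long.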